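In `C=[CH:5][CH:2](C(C)[C:9](O)=[O:4])[OH:6]>>C=[CH:5][C:9](O)(C(C)[CH:2]=[O:6])[OH:4]`, which bonds have to be made and which broken among C2-C5, O6-H6, C9-C5 and O4-H6? The class of this step gathers steps that start from one molecule, drawn from two public data sets and recomputed at one level, in each of which, as here, a carbon-carbon bond forms, a hydrogen-oxygen bond forms, a carbon-carbon bond breaks, a hydrogen-oxygen bond breaks, a carbon-oxygen single bond becomes a double bond and a carbon-oxygen double bond becomes a single bond. In the steps of one class the same bonds change and the same ones share an atom; the members have at most 10 non-hydrogen atoms.

What is the starting molecule? The reactant `C=[CH:5][CH:2]([OH:6])C(C)[C:9](=[O:4])O` is an open-chain carboxylic acid. C9 is its carboxyl carbon, double-bonded to O4 and bearing an unlabelled hydroxyl group. An unlabelled carbon with a methyl group links C9 to C2. C2 is an alcohol carbon: it bears one hydrogen, the hydroxyl group O6-H6, and C5. C5 is the inner carbon of a vinyl group.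

What happens at the named atoms? C2-C5 breaks and C9-C5 forms. O6-H6 breaks and O4-H6 forms. C2-O6 rises to a double bond, and C9-O4 drops to a single bond. At the saddle point the reacting atoms H6, O6, C2, C5, C9 and O4 form a ring of six atoms.

What is new in the product? In `C=[CH:5][C:9](O)([OH:4])C(C)[CH:2]=[O:6]`, C2 is an aldehyde carbon, bearing one hydrogen and its double bond to O6. C9 now bears the vinyl group and two hydroxyl groups, one of them O4-H6, on the same carbon.

B3LYP-D3(BJ)/def2-SVP for energies, geometries and harmonic frequencies alike, an ideal gas at 298.15 K and 1 atm; in this class one molecule passes through the saddle point, and barriers count from the minimum at the reactant end of the path. A free energy of activation holds more than the electronic barrier: the changes in zero-point energy and thermal enthalpy, and the entropy change times minus the temperature. This step's barrier goes from 69.9 kcal/mol in electronic energy to 66.9 kcal/mol in free energy: by -3.0 kcal/mol. Among 162 steps of this class the correction runs from -4.0 kcal/mol to -1.5 kcal/mol in four cases of five, with -2.6 kcal/mol as its median; the step told here lies inside that range. With 2.6 kcal/mol taken off, the electronic barrier met the barrier in free energy within 1.4 kcal/mol in at least four of five counted steps; the same serves for a further step of the class. Checked on this step itself: 67.3 kcal/mol from the rule, 66.9 kcal/mol from the calculation, a distance of 0.4 kcal/mol, inside the margin.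

How often such an estimate holds was counted on some computed cases of the class; for further cases it may hold less often.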